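Student: How do these two molecules join up, and how high is the climb?

Tutor: Read the groups off the drawing, `Cl[C:1](=[CH2:5])[CH:7]=[O:6].C[C:3](c1ccccc1)=[CH2:8]>>C[C@@:3]1(c2ccccc2)[O:6][CH:7]=[C:1](Cl)[CH2:5][CH2:8]1`. In `Cl[C:1](=[CH2:5])[CH:7]=[O:6]`, C1 carries the chlorine and stands between the methylene end C5 and the aldehyde carbon C7, which bears O6. In `C[C:3](c1ccccc1)=[CH2:8]`, C3 carries a methyl group and a phenyl group, and C8 is the methylene end. Two bonds form, C5-C8 and O6-C3, giving `C[C@:3]1(c2ccccc2)[CH2:8][CH2:5][C:1](Cl)=[CH:7][O:6]1`. C1-C7 rises to a double bond, and C5-C1, C7-O6 and C8-C3 each drop to a single bond. As drawn, from left to right, this step is a hetero-Diels-Alder reaction of a heterodiene with an alkene.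

Working from the structures alone, the forecaster reasoned that C3 should be the carbon best able to bear positive charge. It reasoned that C8 would be the nucleophilic end and C5 the electrophilic end, so C5-C8 should run ahead of O6-C3. The forecaster argued that O6 would reach the tertiary carbon C3 only at a long distance, so the transition state should lie early on the path. The forecaster assumed that the gas phase would stabilise charge separation too weakly for a discrete minimum, so the path should run in one stage. The forecaster judged that a well-matched pair should ease the climb, and that the weak contact of O6 with C3 should make it harder.

Now to the calculation. The setting, unless another is named: electronic energy, B3LYP-D3(BJ)/def2-SVP, the gas phase, with a barrier measured from the complex of the two partners. Bond orders are Wiberg bond orders in the IAO basis. Take C5-C8 and O6-C3 on the climb: 25% into the stretch of the path in which the bonds change, the electronic energy at B3LYP-D3(BJ)/def2-SVP in the gas phase stands at 14.8 kcal/mol above the complex of the two partners; C5-C8 is 2.02 Å long (bond order 0.42), O6-C3 is 2.76 Å long (0.08).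

Where does the transition state lie? The transition state comes at 29% of the stretch of the path in which the bonds change. On its position, the blind forecast that the transition state would be early holds: judged by how far the bond changes have come at the transition state, 32% on average (under 40% early, over 60% late), the transition state is early; the per cent of the stretch says where it lies on the way, which is another measure.

Do the two new bonds change together or one after the other? C5-C8 reaches half of its change at 28% of the stretch of the path in which the bonds change, while O6-C3 reaches half of its change at 74% of that stretch. Concerning the sequence, the blind forecast that C5-C8 would change before O6-C3 along the path holds: along the path O6-C3 lags behind C5-C8.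

How many stages does the path have? The forecast that the path would run in one stage holds: the path runs in one stage.

How high is the climb? The calculation gives a barrier that comes to 22.6 kcal/mol above the complex of the two partners, in electronic energy at ωB97M-V/def2-TZVP//B3LYP-D3(BJ)/def2-SVP in the gas phase. Beside it stands a barrier that comes to 15.5 kcal/mol above the complex of the two partners, in electronic energy at B3LYP-D3(BJ)/def2-SVP in the gas phase. The blind forecast of 17.0 kcal/mol for the barrier in electronic energy above the complex of the two partners at B3LYP-D3(BJ)/def2-SVP in the gas phase was 1.5 kcal/mol too high, which counts as a hit.

Look once again at C5-C8 and O6-C3: 100% into the stretch of the path in which the bonds change, the electronic energy at B3LYP-D3(BJ)/def2-SVP in the gas phase stands at 6.0 kcal/mol below the complex of the two partners; C5-C8 is 1.54 Å long (bond order 0.98), O6-C3 is 1.55 Å long (0.82). The path goes on beyond the point at 100% of that stretch: the energy there is still 17.1 kcal/mol above the minimum at the product end of the path. The step comes to a reaction energy of -23.1 kcal/mol between the minima at the two ends of the path, in electronic energy at B3LYP-D3(BJ)/def2-SVP in the gas phase.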